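For the step `C[c:6]1[n:10][cH:3][cH:2][n:1][n:8]1.N#CC[CH:5]=[CH2:9]>>C[C@:6]12[N:10]=[CH:3][C@H:2]([N:1]=[N:8]1)[CH2:9][C@@H:5]2CC#N`, how far along its path does the saddle point lie, and where does that place stand among the steps of its class?

Two new bonds have to be made, C6-C5 and C2-C9. No bond breaks outright; the rest of the change lies in bond orders. The step drawn here, read from left to right, is a Diels-Alder reaction of an azine with an alkene.

The azine is `C[c:6]1[n:10][cH:3][cH:2][n:1][n:8]1`, a six-membered ring of three carbons and three nitrogens. Read round the ring, the atoms run C6, N8, N1, C2, C3, N10 and back to C6. C6 and C2 stand opposite each other, linked on one side through N8 and N1 and on the other through N10 and C3. C6 bears the methyl group and has a ring nitrogen on each side, N8 and N10. C2 bears a hydrogen and sits between N1 and C3, and C3 bears a hydrogen as well. The alkene is `[CH2:9]=[CH:5]CC#N`. C9 is its methylene end, with two hydrogens, and C5 carries one hydrogen and a cyanomethyl group. The cyano group stands one methylene away from C5.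

C6-C5, a new bond, joins the ring carbon with the methyl group to the alkene carbon with the cyanomethyl group. C2-C9, the other new bond, joins the ring carbon with a hydrogen to the methylene end. C5-C9 drops to a single bond. In the azine, C6-N8, N1-C2, C6-N10 and C3-C2 each drop to a single bond, and N8-N1 and N10-C3 each rise to a double bond.

The product is `C[C@@:6]12[N:10]=[CH:3][C@@H:2]([CH2:9][C@@H:5]1CC#N)[N:1]=[N:8]2`, a bicycle with C6 and C2 as its bridgeheads and three two-atom bridges between them. One bridge is N8-N1, a double bond; another is N10-C3, also a double bond; the third is C5-C9, a single bond. C6 now carries the methyl group, N8, N10 and C5, and has no hydrogen. C2 carries its hydrogen, N1, C3 and C9. C5 keeps its hydrogen and its cyanomethyl group.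

Counted from the complex of the two partners, the energies are electronic, at B3LYP-D3(BJ)/def2-SVP in the gas phase; how far a bond has come is measured by the share made of its change in Wiberg bond order from end to end of the path. The barrier comes to 23.7 kcal/mol, the reaction energy to -8.5 kcal/mol. At the saddle point C6-C5 measures 2.20 Å (bond order 0.37) and C2-C9 measures 2.07 Å (bond order 0.44). 43%: so far, on the mean, the two forming bonds have come at the saddle point; over 210 steps of the class, computed alike, the median is 42%, and the middle eight tenths run from 39% to 44%: this step lies at the upper edge of that span, within a point of its end. Of these steps the half with a reaction energy of -7.0 kcal/mol or under has its saddle points at a median of 41%, the other half at 43%: in this class the bonds have come less far at the saddle points of the more downhill steps; this step is of the more downhill half. Three classes computed alike, in the order of their median reaction energies, each with that median and with the median of how far the bonds have come at its saddle points: 120 steps of the kind a 1,3-dipolar cycloaddition of an azomethine imine to an alkene: -37.5 kcal/mol, 31%; 209 steps of the kind a four-electron ring opening of a 2H-oxete: -27.6 kcal/mol, 48%; this step's own class, 210 steps: -7.0 kcal/mol, 42%. On a next step of this step's class allow for 3 points to either side of the class's median: eight of ten or more of its steps lie within that; less far the more downhill that next step is. B3LYP-D3(BJ)/def2-SVP puts this step's reaction energy too high: on the same geometries ωB97M-V/def2-TZVP gives -14.2 kcal/mol. At ωB97M-V/def2-TZVP the median reaction energy for this step's class would be about -13 kcal/mol in place of -7.0 kcal/mol.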